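The forecaster could see the structures, the bonds that change, the level, the medium and what was asked. It could see no number of the calculation.

The step as drawn is `O/[N:5]=[CH:3]/[CH:7]=[N+:4]=[N-:8]>>O[n:5]1[n:8][n:4][cH:7][cH:3]1`. N5 bears the hydroxyl group and a double bond to C3. C3 is joined to C7, and C7 carries the diazo group, with N4 bonded to C7 and N8 at the end of the chain. The product is a five-membered ring with the hydroxyl group on a ring nitrogen. N5-N8 is the one bond that forms, and none breaks.

What barrier should such a closure have? The forecaster pictured the lone pair on N5 reaching N8 once the chain curled up. It judged that the closure would be more like a concerted six-electron process than a polar attack. The forecaster thought the hydroxyl group would slightly lower the donor quality of N5, which would keep the barrier up. It expected the energy gained on forming the ring to hold the barrier in check. The forecaster guessed a figure for the barrier from these two opposing influences.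

What should the saddle point look like? The forecaster reasoned that a product so far downhill should put the transition state before the midpoint. The new bond should still be long at that point, and the bond alternation should still be mostly that of the open chain. It concluded that the transition state would be early.

How many stages does the path have? The path runs in one stage, over a saddle point with a single imaginary frequency of 217i cm-1.

How high is the climb? The heights need a convention: energies are given in electronic energy at M06-2X/def2-TZVP//B3LYP-D3(BJ)/def2-SVP in the gas phase, unless something else is named, and a barrier is counted from the minimum at the reactant end of the path. The barrier in electronic energy above the minimum at the reactant end of the path in the gas phase, always with the saddle point and the minima on both sides as optimised at B3LYP-D3(BJ)/def2-SVP, comes to 13.6 kcal/mol at B3LYP-D3(BJ)/def2-SVP, 15.1 kcal/mol at ωB97M-V/def2-TZVP and 18.0 kcal/mol at M06-2X/def2-TZVP. The blind forecast of 17.0 kcal/mol for the barrier in electronic energy above the minimum at the reactant end of the path at M06-2X/def2-TZVP//B3LYP-D3(BJ)/def2-SVP in the gas phase was 1.0 kcal/mol too low, which counts as a hit.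

How much energy does the closure release? For the whole closure the calculation finds a reaction energy in electronic energy between the minima at the two ends of the path at M06-2X/def2-TZVP//B3LYP-D3(BJ)/def2-SVP in the gas phase that comes to -13.7 kcal/mol.

How long is the new bond at the saddle point? The optimised structure has N5-N8 measuring 2.01 Å at the transition state. The forecast of 2.05 Å for N5-N8 was 0.04 Å too long, which counts as a hit. The path ends with N5-N8 measuring 1.32 Å at the product end of the path.

What happens to the charges on the two atoms that join? Bond orders are Wiberg bond orders in the IAO basis and charges are IAO charges, at B3LYP-D3(BJ)/def2-SVP. The path starts from a charge of -0.15 e on N5 at the reactant end of the path and comes to a charge of -0.07 e on N5 at the transition state. The partner atom goes from a charge of -0.09 e on N8 at the reactant end of the path to a charge of -0.07 e on N8 at the transition state.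

How far have the bonds come? The new bond has a bond order of 0.47 for N5-N8, and N5-N8 stands at 33% of its change in bond order. Along the chain, the computed structure has a bond order of 1.62 for N5-C3, a bond order of 1.26 for C3-C7 and a bond order of 2.06 for N8-N4.

That leaves the position of the saddle point on the path. The blind forecast that the transition state would be early holds: the saddle point is early.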